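Student: How far have the bonds of this step come at its saddle point, and does that set it apart from the others of its class?

Tutor: Begin at the reactant end of the path, before any bond has started to change. The whole change, with the reacting atoms labelled, is `[Cl:5][C:1][Cl:4].CC(C)(c1cccc(C(F)(F)F)c1)[C:8]#[CH:3]>>CC(C)(c1cccc(C(F)(F)F)c1)[C:8]1=[CH:3][C@@:1]1([Cl:5])[Cl:4]`. As drawn, from left to right, this step is an addition of a singlet carbene to an alkyne (a cyclopropene forms).

Take the left side of that arrow one molecule at a time. One partner, `[Cl:5][C:1][Cl:4]`, is a single carbon, C1, with two chlorine atoms, Cl4 and Cl5, on it and nothing else. As drawn, C1 has just those two bonds. The other partner, `[CH:3]#[C:8]C(C)(C)c1cccc(C(F)(F)F)c1`, ends in a carbon-carbon triple bond, C3-C8. C3 is the terminal carbon of that bond and carries one hydrogen. C8 is the inner carbon, carries no hydrogen, and is joined to a quaternary carbon. That quaternary carbon bears two methyl groups and a benzene ring, and the ring has a trifluoromethyl group in the meta position to the point of attachment. One end of the triple bond therefore has a hydrogen on it, and the other end has a carbon with no hydrogen right next to it.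

Now read across to the right side, `CC(C)([C:8]1=[CH:3][C:1]1([Cl:5])[Cl:4])c1cccc(C(F)(F)F)c1`. Two bonds form, C1-C3 and C1-C8, and both start from the same atom, C1. C1 ends up joined to both carbons of the former triple bond, and C3-C8 is drawn there as a double bond. The product is drawn with a three-membered ring. No atom leaves: every atom on the left reappears on the right. C1 keeps both chlorines and now has four bonds, two to chlorine and two to carbon. C3 still carries its hydrogen, and C8 still carries the quaternary carbon with its methyl groups and its ring. Neither new bond touches the benzene ring, the methyl groups or the trifluoromethyl group.

With two new bonds on one atom, the question for the path is this: where between its two ends does the saddle point stand, and how far have C1-C3 and C1-C8 come there?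

Counted from the complex of the two partners, the energies are electronic, at B3LYP-D3(BJ)/def2-SVP in the gas phase; how far a bond has come is measured by the share made of its change in Wiberg bond order from end to end of the path. The step has a barrier of 3.4 kcal/mol and a reaction energy of -67.2 kcal/mol. At the saddle point C1-C3 measures 2.61 Å (bond order 0.26) and C1-C8 measures 2.15 Å (bond order 0.28). At the saddle point the two forming bonds have come 26% of their way on the mean; its class, 45 steps computed alike, has a median of 26%, with eight of ten from 18% to 31%: this step lies inside that span. Of these steps the half with a reaction energy of -66.8 kcal/mol or under has its saddle points at a median of 26%, the other half at 24%: 2 points apart, the more downhill half the further along, but step by step the tie runs the other way (a correlation of +0.56 between reaction energy and progress): in this class the two halves do not part clearly; this step is of the more downhill half. Beside two other classes computed alike, from the most downhill on, each with its median reaction energy and the median of how far the bonds have come at its saddle points: this step's class, 45 steps: -66.8 kcal/mol, 26%; a Claisen-type [3,3]-sigmatropic rearrangement of an allyl vinyl or allyl aryl ether, sulfide or amine, 2,117 steps: -16.3 kcal/mol, 44%; a loss of carbon monoxide from a pyrrole-2,3-dione to an imidoylketene, 49 steps: +39.7 kcal/mol, 75%. Eight of ten or more of the steps of this step's class keep within 8 points of its median; allow for as much on a next step of the class. At the more reliable ωB97M-V/def2-TZVP the median reaction energy for the loss of carbon monoxide from a pyrrole-2,3-dione to an imidoylketene would be about +31 kcal/mol in place of +39.7 kcal/mol.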